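The forecaster had the structures, the bonds that change, the level and the medium, and it lacked every number of the calculation. The reaction as drawn is `O=[C:6]=[CH2:2].N#[C:5][C:8](=O)O>>N#[C:5][C:6](=O)[CH2:2][C:8](=O)O`. Here partner A is `N#[C:5][C:8](=O)O`, which bears C5 and C8, and partner B is `[CH2:2]=[C:6]=O`, which bears C2 and C6. In partner A the cyano carbon C5 is bonded to the carboxyl carbon C8. In partner B the methylene carbon C2 is doubly bonded to C6, and C6 is doubly bonded to oxygen. In the product C6 keeps its oxygen and stands between the cyano carbon C5 and the methylene carbon C2, and C2 is bonded to the carboxyl carbon C8. Read from the two sides, C2-C8 forms, C6-C5 forms and C8-C5 breaks, while C2-C6 drops to a single bond.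

The forecaster pictured one concerted motion through a ring of four atoms, C2, C6, C5 and C8. The forecaster reasoned that the central ketene carbon C6 would be strongly electrophilic and that the methylene carbon C2 would be the nucleophilic end. It reasoned that the cyano carbon C5 would be a good nucleophile toward C6 and that the carboxyl carbon C8 would accept C2. The forecaster expected the cyano transfer to run ahead, with a partly bonded C6-C5 and a longer C2-C8 contact still forming. Enolate character should then build on C2. That carbon should next reach for C8, and C8-C5 should stretch meanwhile. The forecaster argued that the four-membered ring and the strong breaking bond would make the climb costly. It reasoned that the reactivity of the ketene and the match of charges would ease the climb. The forecaster reasoned that the strong release of energy would pull the saddle point before the midpoint and that the cyano transfer would pull it back toward the middle. The forecaster concluded that the saddle point would be central. The forecaster guessed one figure for the barrier and one length for each forming bond.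

What follows is electronic energy at ωB97M-V/def2-TZVP on geometries from B3LYP-D3(BJ)/def2-SVP in the gas phase wherever nothing else is named, with each barrier counted from the separated molecules. The path has a single stage. For the whole step the calculation gives a 44.5 kcal/mol barrier in electronic energy above the separated molecules at ωB97M-V/def2-TZVP//B3LYP-D3(BJ)/def2-SVP in the gas phase. The blind forecast of 36.0 kcal/mol for the barrier in electronic energy above the separated molecules at ωB97M-V/def2-TZVP//B3LYP-D3(BJ)/def2-SVP in the gas phase lies 8.5 kcal/mol under the calculated value.

The frontier orbitals of the separate partners are the next matter. The gap from the HOMO of partner B to the LUMO of partner A at B3LYP-D3(BJ)/def2-SVP, 4.4 eV, is smaller than the gap from the HOMO of partner A to the LUMO of partner B at B3LYP-D3(BJ)/def2-SVP, 8.0 eV.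

The geometry of the saddle point comes after them. The optimised structure has C2-C8 at 1.62 Å at the transition state. The forecast of 2.20 Å for C2-C8 is 0.58 Å longer than the calculated value. The same structure has C6-C5 at 2.37 Å. The forecast of 1.90 Å for C6-C5 is 0.47 Å shorter than the calculated value. The breaking bond has C8-C5 at 1.47 Å at the reactant end of the path and C8-C5 at 1.87 Å at the transition state.

Electrons are the remaining question. Charges are IAO charges and bond orders are Wiberg bond orders in the IAO basis, at B3LYP-D3(BJ)/def2-SVP. The saddle point carries a bond order of 0.76 for C2-C8 at the transition state, a bond order of 0.13 for C6-C5 and a bond order of 0.51 for C8-C5. Between the ketene carbons it carries a bond order of 1.17 for C2-C6. Partner A has taken up 0.55 e of charge at the transition state.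

How far have the three bonds come? C2-C8 has covered 80% of the way to its product bond order at the transition state. C6-C5 has covered 13% of the way to its product bond order, and C8-C5 has covered 47% of the way to its product bond order. C2-C8 is further along than C8-C5 at the transition state, and at the transition state, C8-C5 is further along than C6-C5. The blind forecast that the cyano transfer would run ahead, with C6-C5 leading C2-C8, does not hold. On average the three forming and breaking bonds stand at 47% of their change in bond order at the transition state. On the position along the path, the blind forecast that the transition state would be central holds: the saddle point is central.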